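Start with the groups on the reacting atoms, as the drawing gives them: `COC(=O)C[C@@:6]1([N+:1](C)(C)[O-:9])CC[CH2:5]1>>COC(=O)C[C:6]1=[CH:5]CC1.C[N:1](C)[OH:9]`. As drawn, from left to right, this step is a Cope elimination. What do you find at C6? That carbon is a member of a four-membered ring, and it carries a nitrogen, N1, along with a methylene that leads on to a methyl ester group. N1 bears two methyl groups and an oxygen, O9, and this pair carries formal charges: plus on N1, minus on O9. Next to C6 in the ring sits C5, a methylene, and one of its two hydrogens is H5. What stands on the right of the arrow? Two separate, uncharged molecules. One is a cyclobutene with the ester side chain on C6. The other is dimethylhydroxylamine, with its two methyl groups on N1. Which bonds are gone, and which are new? H5 passes from C5 to O9, so H5-C5 breaks and H5-O9 forms. C6-N1 breaks as well. Between the two ring carbons, C5-C6 rises to a double bond.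

Electronic energies in the gas phase are used throughout; one set of geometries, optimised at B3LYP-D3(BJ)/def2-SVP, serves both levels; by reaction energy is meant the difference between the separate, relaxed molecules of the two sides. At B3LYP-D3(BJ)/def2-SVP this step's reaction energy is 12.2 kcal/mol; at B3LYP-D3(BJ)/def2-TZVP it is 7.9 kcal/mol: the reaction energy shifts by -4.3 kcal/mol. For this class (61 counted steps), the median shift is -3.0 kcal/mol, with eight of ten between -4.3 kcal/mol and -2.0 kcal/mol; among those counted, this step lies at the lower end of that span. Given a further step of the class, the estimate of the reaction energy at B3LYP-D3(BJ)/def2-TZVP is the value at B3LYP-D3(BJ)/def2-SVP less 3.0 kcal/mol, give or take 1.3 kcal/mol, that span's farthest reach from its median; it is the shift's spread that the margin measures: how near either level comes to the true value is another matter. For this step the rule yields 12.2 kcal/mol less 3.0 kcal/mol, that is 9.2 kcal/mol; the value computed at B3LYP-D3(BJ)/def2-TZVP is 7.9 kcal/mol, a gap of 1.3 kcal/mol, inside the margin.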